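How does this ring come together from these two molecules, and how high is the climb?

Let us take it patiently and start from the drawing itself: `COC(=O)C[C:4]#[N+:1][S-:7].C[C:8]#[C:9]C(F)F>>COC(=O)C[c:4]1[n:1][s:7][c:8](C)[c:9]1C(F)F`. In the left-hand molecule, C4 is joined by a triple bond to N1. N1 carries a formal positive charge and is bonded to S7, which carries a formal negative charge. C4 also bears a methylene group, and that methylene group leads on to a methyl ester. In the second molecule, C8 and C9 share a triple bond; C8 bears a methyl group and C9 bears a difluoromethyl group.

Now read the right-hand side. The product as drawn holds a five-membered ring with no formal charges. Going round it, the atoms run C4, N1, S7, C8, C9, and the ring closes back on C4. The ester arm remains on C4, the methyl group on C8 and the difluoromethyl group on C9. Comparing the two sides, two bonds form: C4-C9 and S7-C8. The bonds C4-N1 and C9-C8, drawn triple on the left, are ring bonds on the right.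

As drawn, from left to right, this step is a 1,3-dipolar cycloaddition of a nitrile sulfide to an alkyne.

You need two conventions to read the numbers. What follows is electronic energy at B3LYP-D3(BJ)/def2-SVP in the gas phase wherever nothing else is named, with each barrier counted from the complex of the two partners. By bond order is meant the Wiberg bond order in the IAO basis.

Start with the pairs of atoms to be joined, C4 with C9 and S7 with C8. At 3% of the stretch of the path in which the bonds change the electronic energy at B3LYP-D3(BJ)/def2-SVP in the gas phase is 11.4 kcal/mol above the complex of the two partners, with C4-C9 at 2.69 Å (bond order 0.06), S7-C8 at 2.92 Å (0.08).

Where does the transition state lie on that stretch? The transition state lies at 23% of the stretch of the path in which the bonds change, and judged by how far the bond changes have come, the transition state is early.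

How high does it stand? The climb comes out as a 14.5 kcal/mol barrier in electronic energy above the complex of the two partners at B3LYP-D3(BJ)/def2-SVP in the gas phase. Beside it stands a 16.6 kcal/mol barrier in electronic energy above the complex of the two partners at ωB97M-V/def2-TZVP//B3LYP-D3(BJ)/def2-SVP in the gas phase.

Do the two new bonds change together or one after the other? At the transition state, S7-C8 and C4-C9 are about equally far along.

And where along the stretch does each of them stand at the midpoint of its change? C4-C9 is half changed at 47% of the stretch of the path in which the bonds change, and S7-C8 is half changed at 50% of that stretch.

Now look again at C4-C9 and S7-C8. At 100% of the stretch of the path in which the bonds change the electronic energy at B3LYP-D3(BJ)/def2-SVP in the gas phase is 60.4 kcal/mol below the complex of the two partners, with C4-C9 at 1.48 Å (bond order 1.17), S7-C8 at 1.84 Å (1.12). The point at 100% of that stretch is not the path's end: its energy stands 13.8 kcal/mol above the minimum at the product end of the path. The calculation gives a -74.2 kcal/mol reaction energy in electronic energy between the minima at the two ends of the path at B3LYP-D3(BJ)/def2-SVP in the gas phase. This step's reaction energy is better taken from ωB97M-V/def2-TZVP, which on the same geometries gives -82.6 kcal/mol.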